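`C/[C:3](N)=[CH:7]/[CH:2]=[C:6](/N)O`

Look at the bonds before anything else. One new bond is needed: C6-C3 forms, and it joins the two ends of the chain. Around it, C6-C2 drops to a single bond, C2-C7 rises to a double bond, and C3-C7 drops to a single bond. That is the whole step: the open chain `C/[C:3](N)=[CH:7]/[CH:2]=[C:6](/N)O` becomes `C[C:3]1(N)[CH:7]=[CH:2][C:6]1(N)O`.

What sits on the two carbons that meet? C3 carries a methyl group and an amino group. C6 carries an amino group and a hydroxyl group. C7 and C2, the two inner carbons, carry only hydrogen. At the saddle point the reacting atoms C3, C7, C2 and C6 form a ring of four atoms.

Now you need an energy, and an energy always comes with a convention. Here energies are given in electronic energy at B3LYP-D3(BJ)/def2-SVP in the gas phase, unless something else is named, and a barrier is counted from the minimum at the reactant end of the path. How high is the climb to that four-atom ring? The calculation gives a barrier of 60.2 kcal/mol in electronic energy above the minimum at the reactant end of the path at B3LYP-D3(BJ)/def2-SVP in the gas phase. And where does the path end? For the product side the calculation gives a reaction energy of 33.7 kcal/mol in electronic energy between the minima at the two ends of the path at B3LYP-D3(BJ)/def2-SVP in the gas phase.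

The question for today is a different one. The structures stay exactly as they are, and only the way of evaluating their energy changes. How much does the number move?

Take the nearest relative to begin with, the same functional and the same basis set, with the dispersion term left off. The calculation gives a barrier of 61.9 kcal/mol in electronic energy above the minimum at the reactant end of the path at B3LYP/def2-SVP//B3LYP-D3(BJ)/def2-SVP in the gas phase. Against the starting value, going from B3LYP-D3(BJ)/def2-SVP to B3LYP/def2-SVP//B3LYP-D3(BJ)/def2-SVP, in electronic energy in the gas phase, raises the barrier, counted from the minimum at the reactant end of the path, by 1.7 kcal/mol. The end of the path gets a reaction energy of 35.2 kcal/mol in electronic energy between the minima at the two ends of the path at B3LYP/def2-SVP//B3LYP-D3(BJ)/def2-SVP in the gas phase.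

Next, change both the functional and the basis set. You now obtain a barrier of 58.5 kcal/mol in electronic energy above the minimum at the reactant end of the path at M06-2X/def2-TZVP//B3LYP-D3(BJ)/def2-SVP in the gas phase. Which way is that? The calculation shows that going from B3LYP-D3(BJ)/def2-SVP to M06-2X/def2-TZVP//B3LYP-D3(BJ)/def2-SVP, in electronic energy in the gas phase, lowers the barrier, counted from the minimum at the reactant end of the path, by 1.7 kcal/mol. For the product side you get a reaction energy of 25.9 kcal/mol in electronic energy between the minima at the two ends of the path at M06-2X/def2-TZVP//B3LYP-D3(BJ)/def2-SVP in the gas phase.

Keep that basis set and change the functional once again. The result is a barrier of 56.7 kcal/mol in electronic energy above the minimum at the reactant end of the path at ωB97M-V/def2-TZVP//B3LYP-D3(BJ)/def2-SVP in the gas phase. The product side comes with a reaction energy of 23.0 kcal/mol in electronic energy between the minima at the two ends of the path at ωB97M-V/def2-TZVP//B3LYP-D3(BJ)/def2-SVP in the gas phase. And the shift of the barrier? Here going from B3LYP-D3(BJ)/def2-SVP to ωB97M-V/def2-TZVP//B3LYP-D3(BJ)/def2-SVP, in electronic energy in the gas phase, lowers the barrier, counted from the minimum at the reactant end of the path, by 3.6 kcal/mol.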